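`C/C=C/[N:9]=[C:4]=N.[H][H]`

Let us start with the ring of four reacting atoms at the saddle point: N9, C4, Ha and Hb. On the board we have `C/C=C/[N:9]=[C:4]=N` and `[H][H]`, and we draw the product as `[H]/N=[CH:4]/[NH:9]/C=C/C`. Reading the two sides against each other, we find the changes in that ring. Two bonds form, C4-Ha and N9-Hb; one breaks, Hb-Ha; and N9-C4 drops to a single bond. The carbon-carbon double bond of the side chain stands as drawn on both sides.

The saddle point and the minima on both sides were optimised at B3LYP-D3(BJ)/def2-SVP in the gas phase, and every other level we take up today is a single point on those geometries. So we have three questions for the board. How high is the barrier at the level of the geometry itself? What becomes of it when we take the dispersion term away from that level? And what does ωB97M-V/def2-TZVP give on the same structures?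

First, a convention: unless something else is named, an energy here is an electronic energy at B3LYP-D3(BJ)/def2-SVP in the gas phase, and a barrier is counted from the separated molecules. For the passage through the ring of four atoms, the calculation gives a 59.0 kcal/mol barrier in electronic energy above the separated molecules at B3LYP-D3(BJ)/def2-SVP in the gas phase. Now we strike out the dispersion term and keep the structures, and we write down a 61.5 kcal/mol barrier in electronic energy above the separated molecules at B3LYP/def2-SVP//B3LYP-D3(BJ)/def2-SVP in the gas phase. As for the term itself, at B3LYP-D3(BJ)/def2-SVP, in electronic energy, the D3(BJ) dispersion term lowers the barrier, counted from the separated molecules, by 2.5 kcal/mol. We turn to the third level on our list, where the same structures carry a 62.7 kcal/mol barrier in electronic energy above the separated molecules at ωB97M-V/def2-TZVP//B3LYP-D3(BJ)/def2-SVP in the gas phase. The entry we write beside it closes the board: in electronic energy in the gas phase, the change from B3LYP-D3(BJ)/def2-SVP to ωB97M-V/def2-TZVP//B3LYP-D3(BJ)/def2-SVP raises the barrier, counted from the separated molecules, by 3.7 kcal/mol.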